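Out of `N#Cc1cccc([C:6]#[N+:3][O-:1])c1.COC(=O)[C:7]#[C:2]C(F)(F)F>>COC(=O)[c:7]1[c:6](-c2cccc(C#N)c2)[n:3][o:1][c:2]1C(F)(F)F`, the bonds to make are C6-C7 and O1-C2. As drawn, from left to right, this step is a 1,3-dipolar cycloaddition of a nitrile oxide to an alkyne. Left side first, and it holds two molecules. One is an aryl nitrile oxide: a benzene ring with a cyano group, and meta to that group the chain of C6, N3 and O1. C6 is tied to N3 by a triple bond, N3 carries a formal plus charge and O1 a formal minus charge. The other molecule is an alkyne with two different ends, C7 and C2 being its triply bonded carbons. C7 carries a methyl ester group and C2 a trifluoromethyl group. Right side: one molecule, an isoxazole, whose five-membered ring runs O1, N3, C6, C7, C2 and back to O1, with the formal charges on N3 and O1 gone. Note the pairing of ends, easy to mix up when redrawing this. C6-C7 forms between the nitrile oxide carbon, which carries the aryl ring, and the alkyne carbon with the ester group. O1-C2 forms between the oxide oxygen and the alkyne carbon with the trifluoromethyl group. Taking the ring in its drawing with localised bonds, C6-N3 drops to a double bond. C7-C2 likewise drops to a double bond. Two atoms joined on the left stay joined on the right in every case, and no connection is gone. In this class two molecules become one; both reaction energies are taken between the separate, relaxed molecules of the two sides, the reactant side's energy being taken off the product side's; a single level serves throughout, B3LYP-D3(BJ)/def2-SVP in the gas phase, for geometries and harmonic frequencies too; each species counts as an ideal gas at 1 atm, 298.15 K. For this step the calculation gives a reaction energy of -84.8 kcal/mol in electronic energy and of -64.5 kcal/mol in free energy: its correction is +20.3 kcal/mol. Two molecules end as one, so free motion has turned into vibration: the entropy term alone comes to +17.5 kcal/mol; the rest of the correction, +2.8 kcal/mol, is zero-point energy and thermal enthalpy. Across all classes, over 22,021 computed steps in which two molecules become one (none larger than 28 non-hydrogen atoms), around a median of +18.1 kcal/mol, four in five of the corrections lie from +16.1 kcal/mol to +19.7 kcal/mol; without a class to go by, the estimate is the electronic reaction energy plus 18.1 kcal/mol, give or take 2.0 kcal/mol. That count is mostly of cycloadditions, though, and a whole class of any kind can lie outside its margin, often at about 15 kcal/mol. Counting this class alone, 231 steps give a median correction of +18.6 kcal/mol, four in five between +17.1 kcal/mol and +20.4 kcal/mol; this step's own correction lies inside that range. The reaction energy in free energy of a further step of this class is estimated by its electronic reaction energy plus 18.6 kcal/mol, the margin being 1.8 kcal/mol (how far that range reaches from its median); neither margin says how accurate a reaction energy is at this level: each measures the spread of the correction. This step by the coarser rule: -66.7 kcal/mol, against -64.5 kcal/mol from the calculation, a gap of 2.2 kcal/mol, outside that rule's margin of 2.0 kcal/mol. The class's rule yields -84.8 kcal/mol plus 18.6 kcal/mol, that is -66.2 kcal/mol, and leaves 1.7 kcal/mol to the computed -64.5 kcal/mol: inside the class's margin of 1.8 kcal/mol; here the class's rule comes nearer.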